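`c1cccc2N(C3CC3)CCN(C([C@H]3[N:6](CSC3)Cc3cc(ccc3Cl)C3CC3)=O)c21.[CH2:3]([Br:1])C=C`

Two bonds concern us, N6-C3 and C3-Br1, and here they are in the reaction as drawn: `c1cccc2N(C3CC3)CCN(C([C@H]3[N:6](CSC3)Cc3cc(ccc3Cl)C3CC3)=O)c21.[CH2:3]([Br:1])C=C>>C=C[CH2:3][N@@+:6]1(Cc2cc(C3CC3)ccc2Cl)CSC[C@H]1C(=O)N1CCN(C2CC2)c2ccccc21.[Br-:1]`. On the left, C3 carries Br1, and N6 carries three carbon neighbours and no formal charge. On the right, N6-C3 forms, C3-Br1 breaks, N6 bears a formal positive charge, and Br1 stands alone as bromide. What happens here is a substitution of halide by a tertiary amine.

How high is the saddle point between these two pictures? What kind of energy does that height belong to, and from which zero do we count it?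

We begin with our convention: values are gas-phase electronic energy, measured from the isolated molecules, unless said otherwise. The origin of geometries and energies is OrbMol v2, which is a neural network potential.

For this step the calculation finds a barrier of 21.8 kcal/mol above the separated molecules, in electronic energy. The path began from a single starting conformer.

Now we leave the bare electronic energy for the free energy. In the treatment of low modes after Grimme, each vibration's entropy lies between that of a harmonic oscillator and that of a free rotor, the softer vibrations lying closer to the rotor, while zero-point energy and enthalpy stay harmonic. Here, free energy (1 atm, 298 K, low modes after Grimme) instead of electronic energy raises the barrier measured from the separate molecules by 15.5 kcal/mol. The same saddle point now carries a barrier of 37.3 kcal/mol above the separated molecules, in free energy.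

Where do we put the zero? Two partners offer us two candidates: the separate molecules, and the pair held together in one minimum. Let us turn to the second candidate.

Back with the bare electronic energy, the computed step has a barrier of 33.9 kcal/mol above the partners' complex, in electronic energy. Set against our earlier figure, from the partners' complex the electronic barrier is 12.1 kcal/mol higher than from the separate molecules. On the free-energy side, we write beside it a barrier of 35.2 kcal/mol above the complex of the two partners, in free energy. The potential was fitted to ωB97M-V in def2-TZVPD.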